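`C[C@H:5]1[CH:3]=[C:2](C=O)[CH2:6][C:1]1=[O:8]`

What does exchanging one group on C2 do to the loss of carbon monoxide from a cyclic ketone: does it touch only the height of the barrier, or also the way the ring comes apart? The formyl member reacts as `C[C@H:5]1[CH:3]=[C:2](C=O)[CH2:6][C:1]1=[O:8]>>C/[CH:5]=[CH:3]/[C:2](C=O)=[CH2:6].[C-:1]#[O+:8]`. The cyclopropyl member starts from `C[C@H]1C=C(C2CC2)CC1=O` and differs from `C[C@H]1C=C(C=O)CC1=O` in that one group.

Both ketones have a five-membered ring. The carbonyl carbon C1 is bonded to C5, which bears the methyl group, and to C6, a ring methylene. C5-C1 and C6-C1 break, and C1 leaves with O8 as carbon monoxide. C5-C3 and C2-C6 each rise to a double bond and C1-O8 to a triple bond, while C3-C2 drops to a single bond. The varied group sits on C2, an atom that keeps all its neighbours while both of its ring bonds change order. C2 is bonded directly to C6 and stands two bonds from C5.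

How high is the barrier for each member, and how do the two breaking bonds stand at each transition state? Throughout, the level is ωB97M-V/def2-TZVP//B3LYP-D3(BJ)/def2-SVP in the gas phase and the energies are given in electronic energy, unless something else is named; a barrier is counted from the reactant at its lowest located minimum. The calculation finds that going from the formyl member to the cyclopropyl member raises the barrier in electronic energy above the reactant at its lowest located minimum at ωB97M-V/def2-TZVP//B3LYP-D3(BJ)/def2-SVP in the gas phase by 2.5 kcal/mol, from 52.9 kcal/mol to 55.4 kcal/mol. Bond orders will join the distances at each transition state, and the bond orders are of Wiberg's kind, in the IAO basis, at B3LYP-D3(BJ)/def2-SVP.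

The inspection starts at C6, the neighbour of C2. How long is C6-C1, and how far has it come? C6-C1 at the transition state of the formyl member, 1.93 Å, is shorter than that bond at the transition state of the cyclopropyl member, 2.08 Å, and the share of its change in bond order that C6-C1 has made at the transition state of the cyclopropyl member, 56%, is larger than that at the transition state of the formyl member, 47%. The same two questions then go to C5-C1, on the atom two bonds from C2. C5-C1 at the transition state of the formyl member, 2.36 Å, is longer than that bond at the transition state of the cyclopropyl member, 2.16 Å, and the share of its change in bond order that C5-C1 has made at the transition state of the formyl member, 71%, is larger than that at the transition state of the cyclopropyl member, 60%.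

Which of the two breaking bonds is further along within each member? At the transition state of the formyl member, C6-C1 is less advanced than C5-C1, and C5-C1 and C6-C1 are about equally far along at the transition state of the cyclopropyl member. As for the place of the saddle point on the path, the transition state is central in both members.

How do the two members end, once the open-chain product and carbon monoxide stand apart? The calculation shows that the reaction energy in electronic energy between the separate, relaxed molecules of the two sides at ωB97M-V/def2-TZVP//B3LYP-D3(BJ)/def2-SVP in the gas phase for the formyl member, 24.5 kcal/mol, and that for the cyclopropyl member, 24.3 kcal/mol, are about the same. For comparison, the optimised structures also yield this result: the barrier in electronic energy above the reactant at its lowest located minimum at B3LYP-D3(BJ)/def2-SVP in the gas phase for the cyclopropyl member, 52.8 kcal/mol, is higher than that for the formyl member, 49.6 kcal/mol.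

And the C5-C1 distance at the transition state, set beside the barrier?

In this pair the lower barrier in electronic energy above the reactant at its lowest located minimum at ωB97M-V/def2-TZVP//B3LYP-D3(BJ)/def2-SVP in the gas phase goes with the longer C5-C1 distance at the transition state.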